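`C1CC1[C:9](C1CC1)=[S+:3][O-:5].FC(F)(F)[C:2]#[CH:6]>>FC(F)(F)[C:2]1=[CH:6][O:5][S:3][C:9]1(C1CC1)C1CC1`

`N#CC[C:9](CC#N)=[S+:3][O-:5].FC(F)(F)[C:2]#[CH:6]>>N#CC[C:9]1(CC#N)[S:3][O:5][CH:6]=[C:2]1C(F)(F)F`

The two reactions shown share their class: either one, taken from left to right as drawn, is a 1,3-dipolar cycloaddition of a sulfine (a thiocarbonyl oxide) to an alkyne.

The alkyne is the same in both reactions: C2 bears the trifluoromethyl group, C6 bears a hydrogen, and a triple bond joins the two carbons. The sulfine unit is common to both as well, with C9 double-bonded to S3 and S3 singly bonded to O5; S3 carries a formal positive charge and O5 a formal negative charge. The left-hand side of the cyclopropyl member and that of the cyanomethyl member each hold two separate molecules, a sulfine and the alkyne. Each right-hand side holds one neutral molecule with a five-membered ring of C9, S3, O5, C6 and C2. Two bonds form in both reactions: C9-C2 and O5-C6. C9-S3 drops to a single bond, and C2-C6 drops to a double bond. The formal charges on S3 and O5 are gone on the right-hand side. The group that differs stands on C9, twice over: the cyclopropyl member has two cyclopropyl groups there, and the cyanomethyl member has two cyanomethyl groups. C9 is itself an atom whose bonds change, and each group is bonded directly to it on both sides, through a ring carbon in the cyclopropyl member and through a methylene carbon in the cyanomethyl member. On the right-hand side, both groups stand outside the new ring.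

Two reaction energies within 1.0 kcal/mol of each other are too close to call; otherwise the more negative one is named as the lower; neither the level nor the medium changes: each number is a reaction energy at B3LYP-D3(BJ)/def2-SVP in the gas phase; the structures of reactants and products were optimised once, at B3LYP-D3(BJ)/def2-SVP, and their harmonic frequencies come from that level too; one definition serves both members: right-hand side less left-hand side, taken between the separate, relaxed molecules of the two sides; in the free energies the temperature is 298.15 K and each molecule is an ideal gas at 1 atm; two molecules end as one in both reactions: translation and rotation are given up for vibration, a loss of entropy that the free energy counts and the electronic energy does not. The reaction energies in electronic energy are -67.3 kcal/mol (the cyclopropyl member) and -72.5 kcal/mol (the cyanomethyl member); the two differ by 5.2 kcal/mol, with the cyanomethyl member the lower. The cyclopropyl member has a reaction energy of -49.5 kcal/mol in free energy, the cyanomethyl member one of -54.8 kcal/mol, so that the cyanomethyl member lies 5.3 kcal/mol lower. Run the cyanomethyl member's reaction forwards and the cyclopropyl member's backwards, on paper: the energy of that exchange is the cyanomethyl member's reaction energy less the cyclopropyl member's. As the kind of energy changes, the cyclopropyl member's reaction energy shifts by +17.8 kcal/mol, the cyanomethyl member's by +17.7 kcal/mol: the difference goes from -5.2 kcal/mol to -5.3 kcal/mol, a change of 0.1 kcal/mol. For 566 pairs from 461 reactions of the class, one reaction energy shifts by 17.2 kcal/mol and a pair's difference by 0.6 kcal/mol (median sizes); in eight pairs out of ten the difference changes by 1.0 kcal/mol at most; a lower member is named in electronic energy in 435 pairs; in free energy that member stays lower in 403, gives way in none, and the call is too close in 32; this pair was itself counted. On a further pair from this class, take the difference as it stands in electronic energy and use that value in free energy: eight pairs out of ten stay within 1.0 kcal/mol; in 403 of the 435 ranked pairs the lower member stays the same; for a single reaction energy the median shift is 17.2 kcal/mol, two times the difference's 0.6 kcal/mol or more; agreement between the two settings is counted; the accuracy of the harmonic treatment is a separate matter. Held against that rule, this pair's difference changes by 0.1 kcal/mol, within the rule's 1.0 kcal/mol; the ranking is the same both times: the cyanomethyl member lies lower in electronic energy and in free energy.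

How often such an estimate holds was counted on some computed cases of the class; for further cases it may hold less often.

A basis as small as def2-SVP describes oxidised sulfur poorly. On the same geometries the more reliable ωB97M-V/def2-TZVP gives electronic reaction energies of -55.8 kcal/mol for the cyclopropyl member and -59.6 kcal/mol for the cyanomethyl member.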